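`c1ccc(CCC[C:1](c2nc3ncccc3o2)=[O:4])cc1.[RuH2:5]<-1<-2(<-[C-]#[O+])<-[NH:3](CC[P]2(C)C)CC[P]1(C)C`

Two hydrides sit directly on Ru5, and the amine nitrogen N3 sits there too, carrying H3. Ethylene bridges link N3 to both phosphorus atoms, giving chelate rings on the metal. The partner is a ketone: C1 is bonded to O4, to a fused aromatic ring system and to a chain that ends in a phenyl group. Here is the whole step, ketone and ruthenium complex together: `c1ccc(CCC[C:1](c2nc3ncccc3o2)=[O:4])cc1.[RuH2:5]<-1<-2(<-[C-]#[O+])<-[NH:3](CC[P]2(C)C)CC[P]1(C)C>>c1ccc(CCC[C@@H:1](c2nc3ncccc3o2)[O-:4])cc1.[RuH+:5]<-1<-2(<-[P](CC[NH:3]1CC[P]2(C)C)(C)C)<-[C-]#[O+]`

What happens here is the shift of a hydride from a pincer complex of ruthenium to a carbonyl group, as far as the ion pair. The end drawing has a negative charge on O4 and a positive charge on Ru5. At the start Ru5 carries carbon monoxide and an amine pincer with two dimethylphosphino arms. The two drawn molecules make up a single complex at the start. Energies and geometries were computed with OrbMol v2 (a neural network potential). Keep an eye on C1, O4, H5 and H3, the labels that tell the story here. As the drawing has it, C1-H5 forms, and Ru5-H5 breaks.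

The forecaster was given the drawing, the kind of step, the method and a note on the starting form, but no number. It reasoned that two hydrides on one metal left H5 unusually electron-rich and loosely held, with the electron-rich dimethylphosphino arms largely offsetting what the carbon monoxide withdrew. It judged C1 a very good acceptor, with the electron-poor fused ring beside the ketone also helping to carry the negative charge building on O4, and it dismissed the phenylpropyl chain as a remote, mild influence. The forecaster expected the amine N3-H3 to hydrogen-bond to O4, organising the approach and holding the emerging alkoxide against the cationic metal fragment, which it reasoned mattered in the gas phase, where charge separation is costly. It also noted that the small methyl groups on phosphorus left the outer-sphere approach open. With that hydrogen bond likely present already in the starting minimum, it expected only a small barrier, paid for mainly by stretching Ru5-H5 and bending the carbonyl out of plane. It reasoned that a strong donor and a strong acceptor implied an early saddle point, with C1-H5 still long and Ru5-H5 stretched only a little.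

Now the calculation. What does the saddle point look like, and how does the forecast hold up there? Start with the travelling hydrogen, the bit to watch. C1-H5 stands at 1.63 Å at the saddle. The forecast of 1.75 Å for C1-H5 at the transition state was 0.12 Å too long. Same hydrogen, metal side now. At the saddle point Ru5-H5 comes to 1.75 Å. On Ru5-H5 at the transition state the forecaster offered 1.77 Å, which is 0.02 Å too long. The angle Ru5-H5-C1 measures 140° at the saddle. Turn to the other hydrogen, the amine one. At the transition state N3-H3 comes to 1.03 Å, and at the saddle point O4···H3 reads 1.97 Å. At the saddle point the angle N3-H3-O4 comes to 149°. Two further entries for the notes. O4-C1 is 1.24 Å in the transition state, and Ru5-N3 is 2.19 Å at the saddle. No bond lengths are given for the start and the end, as too few were checked. At the end H5 still bridges to Ru5, though the drawing shows no bond. H3 stays on N3, and at the end it holds O4 in an ion pair, and its own move was not followed.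

Now the energy side. OrbMol v2 approximates ωB97M-V/def2-TZVPD, and a small network taught at that level on like steps corrected the electronic energies. The electronic energies include no zero-point energy, and a hydrogen moves in this step. Gas-phase electronic energy is meant, measured from the starting minimum. How tall is the climb? The step carries a 4.2 kcal/mol barrier. The barrier starts from one arrangement and conformer of the partners, and a lower one may exist. On the barrier the forecaster offered 6.0 kcal/mol, which is 1.8 kcal/mol too high. And how do start and end compare? End minus start is -0.9 kcal/mol, too little to call one the lower.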